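Drawn out, the reaction is `O=C[C:6]#[N+:7][S-:3].C=CC(=O)[CH:1]=[CH2:9]>>C=CC(=O)[C@@H:1]1[S:3][N:7]=[C:6](C=O)[CH2:9]1`, and a formyl group sits on C6 of the first partner while a ketone carbonyl sits on C1 of the second. The step drawn here, read from left to right, is a 1,3-dipolar cycloaddition of a nitrile sulfide to an alkene.

What is each molecule? The first reactant, `O=C[C:6]#[N+:7][S-:3]`, is an open chain: the formyl carbon, then C6, N7 and S3. C6 and N7 share a triple bond as drawn, N7 bears the formal positive charge and S3 the formal negative one. The second reactant, `C=CC(=O)[CH:1]=[CH2:9]`, is divinyl ketone: one carbonyl group with a vinyl group on either side. One of these vinyl groups carries the labels. C1 is its inner carbon, bonded to the carbonyl carbon and bearing one hydrogen, and C9 is its terminal methylene carbon.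

Which bonds change? C6-C9 forms and S3-C1 forms, which makes two new bonds, one between two carbons and one between sulfur and carbon. C9-C1 drops to a single bond. C6-N7, triple as drawn in the reactant, stands as a double bond in the product.

What stays as drawn? The formyl group, the ketone carbonyl and the second vinyl group all pass through the step untouched, and the sulfur-nitrogen bond stays a single bond.

What is new in the product? The structure `C=CC(=O)[C@H:1]1[CH2:9][C:6](C=O)=[N:7][S:3]1` holds a five-membered ring of C1, S3, N7, C6 and C9, and it carries no formal charges. C1 is now a stereocentre bearing sulfur, hydrogen and the ketone side chain, and C9 is a ring methylene.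

Counted from the complex of the two partners: electronic energies, gas phase, geometries from B3LYP-D3(BJ)/def2-SVP throughout. Counted from the separated molecules this step's barrier at M06-2X/def2-TZVP is 1.1 kcal/mol: the two first bind to a complex 8.2 kcal/mol below them, and it is from that complex that the climb to the saddle point starts; so the barriers here count from it.

At M06-2X/def2-TZVP this step's barrier is 9.3 kcal/mol, at ωB97M-V/def2-TZVP 8.9 kcal/mol: a move by -0.4 kcal/mol. That move has a median of -0.9 kcal/mol in its class (667 steps computed alike) and runs from -1.5 kcal/mol to -0.3 kcal/mol in eight of ten: this step lies inside that span. For a next step of this class computed alike: add the class's median to the barrier at M06-2X/def2-TZVP and allow for 0.6 kcal/mol: in eight of ten or more of these steps the sum lay that near the barrier at ωB97M-V/def2-TZVP. This step's own sum, 8.4 kcal/mol, misses its barrier at ωB97M-V/def2-TZVP by 0.5 kcal/mol: within the allowance; without the median added the miss is 0.4 kcal/mol; this step is one of the 667 steps counted.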